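Start with what the drawing settles: `C=C/[CH:7]=[N+:5](/C)[O-:2].C[C:9]#[C:3]c1cccnc1>>C=C[C@H:7]1[N:5](C)[O:2][C:9](C)=[C:3]1c1cccnc1`. C7 carries a vinyl group and one hydrogen and is doubly bound to N5. N5 bears a methyl group and O2, with a positive formal charge on N5 and a negative one on O2. In the other partner, C9 and C3 share a triple bond; C9 bears a methyl group and C3 a pyridine ring. In the product, C7, N5, O2, C9 and C3 make up a ring of five atoms. C7-C3 and O2-C9 are the two new bonds, C9-C3 drops to a double bond, and C7-N5 drops to a single bond.

As drawn, from left to right, this step is a 1,3-dipolar cycloaddition of a nitrone to an alkyne.

What has to be known before anyone quotes a barrier for this step? From where is it counted? Does the number change with the level of theory? Any energy needs a convention first, and here it is this: unless something else is named, an energy here is an electronic energy at ωB97M-V/def2-TZVP on geometries from B3LYP-D3(BJ)/def2-SVP in the gas phase and a barrier is counted from the separated molecules.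

How high, then, is the saddle point? The climb from the two molecules apart comes out as a barrier that comes to 13.4 kcal/mol above the separated molecules, in electronic energy at ωB97M-V/def2-TZVP//B3LYP-D3(BJ)/def2-SVP in the gas phase.

Is that start the one to use? The two partners also form a complex, and that complex is a starting point of its own. The same saddle point carries a barrier that comes to 21.3 kcal/mol above the complex of the two partners, in electronic energy at ωB97M-V/def2-TZVP//B3LYP-D3(BJ)/def2-SVP in the gas phase.

How far apart do the two zeros lie at the level that supplied the geometries? Counted from the complex of the two partners the barrier in electronic energy at B3LYP-D3(BJ)/def2-SVP in the gas phase is 10.0 kcal/mol higher than counted from the separated molecules. The depth of the complex is no sharp number here: in a double-zeta basis close partners borrow each other's basis functions, and that lowers both the complex and the transition state by a few kcal/mol against the separated molecules.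

Now hold the structures and the zero fixed and change only the method behind the energy. What does each level give? In the calculation, one set of structures, the saddle point and the minima on both sides as optimised at B3LYP-D3(BJ)/def2-SVP, gives a barrier in electronic energy above the separated molecules in the gas phase of 9.5 kcal/mol at B3LYP-D3(BJ)/def2-SVP, 13.0 kcal/mol at M06-2X/6-311+G(d,p), 11.7 kcal/mol at ωB97X-D/def2-SVP and 13.4 kcal/mol at ωB97M-V/def2-TZVP.

What is the shift against the geometry's own level? Going from B3LYP-D3(BJ)/def2-SVP to M06-2X/6-311+G(d,p)//B3LYP-D3(BJ)/def2-SVP, in electronic energy in the gas phase, raises the barrier, counted from the separated molecules, by 3.5 kcal/mol. Likewise, going from B3LYP-D3(BJ)/def2-SVP to ωB97X-D/def2-SVP//B3LYP-D3(BJ)/def2-SVP, in electronic energy in the gas phase, raises the barrier, counted from the separated molecules, by 2.2 kcal/mol.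

Where does the step lead? The path ends at the ring `C=C[C@@H]1C(c2cccnc2)=C(C)ON1C`. The step has a reaction energy of -31.7 kcal/mol between the minima at the two ends of the path, in electronic energy at B3LYP-D3(BJ)/def2-SVP in the gas phase. The same step has a reaction energy of -37.8 kcal/mol between the minima at the two ends of the path, in electronic energy at ωB97M-V/def2-TZVP//B3LYP-D3(BJ)/def2-SVP in the gas phase.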